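In `C/[N:1]=[N+:6](\C)[N-:3]c1ccc(Br)cc1.Cl[C:4]#[CH:2]>>C[N:1]1[N:6](C)[N:3](c2ccc(Br)cc2)[CH:2]=[C:4]1Cl`, a methyl group sits on N1, a second methyl group sits on N6, and a para-bromophenyl group sits on N3; in the other reactant, chlorine sits on C4 and hydrogen on C2. The three nitrogens make an open chain with N6 in the middle. N1 is doubly bonded to N6, N6 bears a formal positive charge, and N3 bears a formal negative charge. C2 and C4 are joined by a triple bond, and each has one further substituent. The chain has two ends and the alkyne two carbons, so two pairings can be drawn. The product `C[N:1]1[C:4](Cl)=[CH:2][N:3](c2ccc(Br)cc2)[N:6]1C` pairs N1 with C4 and N3 with C2. The carbon that bears chlorine therefore ends up next to N1 with its methyl group, and the carbon that bears hydrogen next to N3 with its para-bromophenyl group. The drawn product holds a five-membered ring of three nitrogens in a row and two carbons, running N1, N6, N3, C2, C4 and back to N1. Every nitrogen in it carries one substituent, and the formal charges of the open chain are gone. Its one double bond lies between C2 and C4, where the alkyne had its triple bond. N1-N6 drops to a single bond. The bonds to chlorine, to bromine and to the methyl groups are the same on both sides of the arrow, and the benzene ring stays as it is. The two bonds that form are N1-C4 and N3-C2. At the saddle point the reacting atoms form a ring of five atoms.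

Energies are electronic, at B3LYP-D3(BJ)/def2-SVP; the barrier is counted from the complex of the two partners; each number in a solvent rests on single points at the gas-phase geometries and is set against the gas phase; 0.5 kcal/mol or less counts as about the same. For closing N1-C4 and N3-C2 in the same step, the calculation gives a barrier of 13.5 kcal/mol in the gas phase. With the conductor-like model, acetonitrile raises the barrier by 2.1 kcal/mol; toluene raises it by 1.1 kcal/mol. C4 keeps its chlorine and C2 its hydrogen throughout the step. With SMD, acetonitrile raises the barrier by 0.9 kcal/mol; toluene lowers it by 0.3 kcal/mol: the second counts as about the same as in the gas phase. N3 keeps its para-bromophenyl group in the same way, and N1 and N6 keep their methyl groups. The two continuum models part most for toluene: SMD gives a barrier 1.4 kcal/mol lower than the conductor-like model. The charges are IAO charges. The labelled atoms are N1, N6 and N3 of the nitrogen chain and C2 and C4 of the alkyne: N1-C4 and N3-C2 form, N1-N6 drops to a single bond, C4-C2 is triple in the alkyne and double in the ring, and N6-N3 is drawn single on both sides. The labelled atoms bear 0.22 e less charge, whatever its sign, at the transition state than at the reactant end of the path. Of every 100 steps computed alike whose labelled atoms bear over 0.10 e less charge, signs aside, at the transition state, acetonitrile in the conductor-like model lowers the barrier in 31, leaves it about the same in 35 and raises it in 34: this step is one of the 34 with the higher barrier; in SMD acetonitrile raises this step's barrier.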